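`C1CC1[N+:4](=[CH2:5])[O-:9].C1C[CH:1]=[CH:8]O1>>C1C[C@@H:1]2[CH2:5][N:4](C3CC3)[O:9][C@@H:8]2O1`

`C=CC[N+:4](=[CH2:5])[O-:9].C1C[CH:1]=[CH:8]O1>>C=CC[N:4]1[CH2:5][C@H:1]2CCO[C@H:8]2[O:9]1`

As drawn, from left to right, either reaction is a 1,3-dipolar cycloaddition of a nitrone to an alkene.

One change separates the cyclopropyl member from the allyl member: the group on N4. In the cyclopropyl member, N4 carries a three-membered carbon ring, joined through one ring carbon. In the allyl member, it carries a three-carbon chain, joined through its methylene end, with a carbon-carbon double bond at the outer end of the chain.

The rest of the drawing is shared. Each nitrone has a methylene carbon, C5, double-bonded to N4, and N4 also bears O9; N4 is drawn with a plus charge and O9 with a minus charge. The alkene partner is dihydrofuran, a five-membered ring with one ring oxygen, and C8 of its C1-C8 double bond sits on that oxygen.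

C5-C1 and O9-C8 form, and C5-N4 and C1-C8 each drop to a single bond. N4 takes on no new bond; its group stands next to C5 and O9, the two nitrone atoms that do. Each neutral product has a new five-membered ring of C1, C5, N4, O9 and C8, fused to the oxygen ring of dihydrofuran along C1-C8, and N4 still bears the varied group.

The zero of both barriers is the separated molecules; no lower barrier is named where the two lie within 1.0 kcal/mol; one set of geometries, from B3LYP-D3(BJ)/def2-SVP, serves both levels; electronic energy and the gas phase apply to every barrier here.

At B3LYP-D3(BJ)/def2-SVP the calculation gives 6.9 kcal/mol for the cyclopropyl member and 5.8 kcal/mol for the allyl member: the allyl member has the lower barrier, by 1.1 kcal/mol.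

At ωB97M-V/def2-TZVP one finds a barrier of 12.4 kcal/mol for the cyclopropyl member and of 11.1 kcal/mol for the allyl member; between the two lies a gap of 1.3 kcal/mol, the allyl member being the lower.

The change from B3LYP-D3(BJ)/def2-SVP to ωB97M-V/def2-TZVP moves the cyclopropyl member's barrier by +5.5 kcal/mol and the allyl member's by +5.3 kcal/mol: the gap (the allyl member's barrier less the cyclopropyl member's) goes from -1.1 kcal/mol to -1.3 kcal/mol and so moves by 0.2 kcal/mol.

Over 428 counted pairs, made of 543 reactions of this class, 5.4 kcal/mol is the median size of a barrier's move and 0.6 kcal/mol that of a gap's; eight of ten gaps move by 1.1 kcal/mol or less; taken over the 318 pairs whose gap is called at B3LYP-D3(BJ)/def2-SVP: the same order at ωB97M-V/def2-TZVP in 277, the other order in 1, too close to call in 40; this pair is one of those counted.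

Where a further pair of the class comes in, take the gap at B3LYP-D3(BJ)/def2-SVP as the estimate of the gap at ωB97M-V/def2-TZVP, usually to within 1.1 kcal/mol; a barrier by itself moves by 5.4 kcal/mol in the median, at least twice as far as a gap (0.6 kcal/mol); the 1.1 kcal/mol comes from the spread of the gaps' moves and says nothing of the error of either level.

Here the gap moves by 0.2 kcal/mol, which is within the allowance of 1.1 kcal/mol; the pair's order holds: the allyl member has the lower barrier at B3LYP-D3(BJ)/def2-SVP and at ωB97M-V/def2-TZVP.

How often such an estimate holds was counted on some computed cases of the class; for further cases it may hold less often.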